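How far along its path does the saddle point of this step lie, and does this step go with the others of its class?

Begin with the groups on the atoms that react, in the step as drawn: `c1cc(/[CH:2]=[CH:4]/[CH2:7][SiH3:3])ccn1>>c1cc([C@@H:2]([SiH3:3])[CH:4]=[CH2:7])ccn1`. On the left, Si3 carries three hydrogens and one carbon, C7. C7 is a methylene carbon: it holds two hydrogens, the silyl group and a bond to C4. C4 carries one hydrogen and is double-bonded to C2. C2 carries one hydrogen and a pyridine ring, joined through the ring carbon para to the nitrogen. That ring has six members, one nitrogen and five carbons, and it stands unchanged on both sides of the arrow.

The step drawn here, read from left to right, is a 1,3-silyl shift of an allylsilane.

Now follow the atoms across the arrow. Si3 keeps its three hydrogens and changes its carbon partner. The Si3-C7 bond breaks. The Si3-C2 bond forms. That makes one bond formed and one broken, and both belong to the same silicon. C7 and C2 are not bonded to each other on either side: each is bonded to C4, the middle atom of a chain of three carbons, and C4 binds silicon on neither side. C7-C4 rises to a double bond. C4-C2 drops to a single bond. The double bond has thus moved along the chain, while the silicon has moved from one end of that chain to the other.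

The product, `[CH2:7]=[CH:4][C@H:2]([SiH3:3])c1ccncc1`, shows what this does to each atom. C7 is now a methylene end, with two hydrogens and a double bond to C4, and C4 still has its one hydrogen. C2 now bears four different groups: one hydrogen, the silyl group, the pyridine ring and the vinyl group. It is a stereocentre, drawn with one definite configuration. In the reactant the pyridine ring sat on a carbon of the double bond. In the product the same ring sits on the carbon that holds the silicon, next to the vinyl group.

At B3LYP-D3(BJ)/def2-SVP in the gas phase: electronic energies, counted from the minimum at the reactant end of the path; a bond's progress is the share made of its change in Wiberg bond order between the path's two ends. The step has a barrier of 47.2 kcal/mol and a reaction energy of +6.2 kcal/mol. At the saddle point Si3-C2 measures 2.35 Å (bond order 0.24) and Si3-C7 measures 2.42 Å (bond order 0.21). 52%: so far, on the mean, the two forming and breaking bonds have come at the saddle point; over 45 steps of the class, computed alike, the median is 52%, and the middle eight tenths run from 50% to 54%: this step lies inside that span. Up to a reaction energy of +4.2 kcal/mol, their median, these steps make up the less uphill half, with saddle points at a median of 51%; the other half at 53%: in this class the bonds have come less far at the saddle points of the less uphill steps; this step is of the more uphill half. Three classes, computed alike and ordered by their median reaction energies, each with that median and, behind it, the median of how far the bonds have come at its saddle points: 88 steps of the kind an allylboration of an aldehyde: -35.9 kcal/mol, 38%; 162 steps of the kind a [3,3]-sigmatropic rearrangement of an allylic cyanate or thiocyanate to an isocyanate or isothiocyanate: -29.8 kcal/mol, 38%; this step's own class, 45 steps: +4.2 kcal/mol, 52%. In 0 of every 100 steps of this step's class the bond that stands in Si3-C2's place is further along at the saddle point than the one in Si3-C7's, in 100 the other way round; in 0 the two are level or no call can be made; in this step Si3-C7 is the further along. Eight of ten or more of the steps of this step's class keep within 2 points of its median; allow for as much on a next step of the class; less far the less uphill that next step is.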